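`C/[N:7]=[N+:9](\C)[N-:5]c1ccccc1.C[C:4]#[CH:8]>>C[N:7]1[N:9](C)[N:5](c2ccccc2)[CH:8]=[C:4]1C`

`C/[N:7]=[N+:9](\C)[N-:5]c1cccc(F)c1.C[C:4]#[CH:8]>>C[N:7]1[N:9](C)[N:5](c2cccc(F)c2)[CH:8]=[C:4]1C`

The two reactions shown share their class: either one, taken from left to right as drawn, is a 1,3-dipolar cycloaddition of an azimine to an alkyne.

The two structures differ in one group, the aryl group on N5: the phenyl member has a phenyl group there, the 3-fluorophenyl member a 3-fluorophenyl group. On the left-hand side of each reaction stand two molecules. One is the azimine, a chain of three nitrogen atoms, N7, N9 and N5, with a methyl group on N7 and another on N9; N9 bears a formal positive charge and N5 a formal negative charge. The other is the alkyne, with a methyl group on C4 and a hydrogen atom on C8. On the right-hand side of each reaction stands one molecule, a ring of five atoms in the sequence N7, N9, N5, C8, C4, and neither formal charge remains. Two bonds are new on that side in both members: N7-C4 and N5-C8. The double bond N7-N9 drops to a single bond, and the triple bond C4-C8 drops to a double bond. The changed group stands on N5 on both sides, directly on an atom that gains a new bond. The fluorine atom of the 3-fluorophenyl member stands further off, on a ring carbon two positions away from the carbon attached to N5.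

Which member has the lower, that is the more negative, reaction energy is said only for differences above 1.0 kcal/mol; what is compared throughout is the electronic reaction energy in the gas phase; at neither level is a structure relaxed again: reactants and products stand as optimised at B3LYP-D3(BJ)/def2-SVP; either member's reaction energy is a difference between the separate, relaxed molecules of the two sides: right-hand side less left-hand side. At B3LYP-D3(BJ)/def2-SVP, -65.6 kcal/mol is computed as the reaction energy of the phenyl member, -55.4 kcal/mol as that of the 3-fluorophenyl member: a difference of 10.2 kcal/mol, and the phenyl member lies lower. The phenyl member has a reaction energy of -56.1 kcal/mol at B3LYP-D3(BJ)/def2-TZVP, the 3-fluorophenyl member one of -47.5 kcal/mol: a difference of 8.6 kcal/mol, and the phenyl member lies lower. On paper, the 3-fluorophenyl member's reaction forwards and the phenyl member's backwards add up to an exchange, whose energy is the 3-fluorophenyl member's reaction energy less the phenyl member's. On going from B3LYP-D3(BJ)/def2-SVP to B3LYP-D3(BJ)/def2-TZVP the reaction energy of the phenyl member shifts by +9.5 kcal/mol, the one of the 3-fluorophenyl member by +7.9 kcal/mol; that takes the difference from +10.2 kcal/mol to +8.6 kcal/mol: a change of 1.6 kcal/mol. For 570 pairs from 377 reactions of the class, a reaction energy shifts by 9.5 kcal/mol in the median, a difference by 1.1 kcal/mol (sizes only); eight in ten differences change by 1.8 kcal/mol at most; a lower member can be named at B3LYP-D3(BJ)/def2-SVP in 447 pairs: at B3LYP-D3(BJ)/def2-TZVP the same member is lower in 411, the other in none, and the call is too close in 36; this pair is part of that count. If the pair is a new one of this class, take the difference as it stands at B3LYP-D3(BJ)/def2-SVP and use that value at B3LYP-D3(BJ)/def2-TZVP: eight pairs out of ten stay within 1.8 kcal/mol; in 411 of the 447 ranked pairs the lower member stays the same; one reaction energy alone shifts by 9.5 kcal/mol in the median, at least double the 1.1 kcal/mol of a difference; agreement between the two settings is counted; the accuracy of either level is a separate matter. Held against that rule, this pair's difference changes by 1.6 kcal/mol, within the rule's 1.8 kcal/mol; the ranking is the same both times: the phenyl member lies lower at B3LYP-D3(BJ)/def2-SVP and at B3LYP-D3(BJ)/def2-TZVP.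

How often such an estimate holds was counted on some computed cases of the class; for further cases it may hold less often.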